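How high is the barrier of this step, and what does that number mean when one saddle point can be quoted in several ways?

Start with the drawing: `FC(F)(F)[C@H]1C[C@H:7]2[CH:5]=[N:9][C@@H:1]1[N:4]=[N:8]2>>FC(F)(F)[C@H]1C[CH:7]=[CH:5][N:9]=[CH:1]1.[N:8]#[N:4]`. C1 and C7 are the bridgeheads of the bicyclic reactant. C1 carries N4 and N9, and the ring carbon next to it bears the trifluoromethyl group. C7 carries N8 and C5, and its other neighbour is a methylene. Between the bridgeheads run the azo bridge of N4 and N8, the imine bridge of C5 and N9, and the saturated bridge.

As drawn, from left to right, this step is a retro-Diels-Alder loss of dinitrogen from the bicyclic adduct of an azine and an alkene.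

Bonds C7-N8 and N4-C1 break, and N4 and N8 leave as dinitrogen. C7-C5 rises to a double bond, C1-N9 rises to a double bond, and N9-C5 drops to a single bond.

The forecaster reasoned that the two bonds would break synchronously in a cyclic array of six electrons. It expected the imine bridge to keep the barrier from being very low. The forecaster reasoned that the exceptionally strong triple bond of dinitrogen would make the reaction strongly downhill.

Let us fix the convention before any energy: the level is ωB97M-V/def2-TZVP//B3LYP-D3(BJ)/def2-SVP in the gas phase and the energies are given in electronic energy, unless something else is named; a barrier is counted from the reactant at its lowest located minimum. For this saddle point the calculation finds a barrier in electronic energy above the reactant at its lowest located minimum at ωB97M-V/def2-TZVP//B3LYP-D3(BJ)/def2-SVP in the gas phase that comes to 10.6 kcal/mol. The blind forecast of 26.0 kcal/mol for the barrier in electronic energy above the reactant at its lowest located minimum at ωB97M-V/def2-TZVP//B3LYP-D3(BJ)/def2-SVP in the gas phase was 15.4 kcal/mol too high.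

Now walk through the kinds of energy. With zero-point energy included we reach a barrier in electronic energy with zero-point energy above the reactant at its lowest located minimum at ωB97M-V/def2-TZVP//B3LYP-D3(BJ)/def2-SVP in the gas phase that comes to 8.7 kcal/mol. Enthalpy gives a barrier in enthalpy above the reactant at its lowest located minimum at ωB97M-V/def2-TZVP//B3LYP-D3(BJ)/def2-SVP in the gas phase that comes to 9.0 kcal/mol.

The next quantity is the difference between the saddle point and the starting minimum at a given temperature and standard state, and it is the one that enters a rate constant.

The harmonic form has a barrier in free energy (harmonic, 1 atm) above the reactant at its lowest located minimum at ωB97M-V/def2-TZVP//B3LYP-D3(BJ)/def2-SVP in the gas phase that comes to 8.4 kcal/mol. The other standard state has a barrier in free energy (harmonic, 1 M) above the reactant at its lowest located minimum at ωB97M-V/def2-TZVP//B3LYP-D3(BJ)/def2-SVP in the gas phase that comes to 8.4 kcal/mol. Grimme's treatment of the low modes brings a barrier in free energy (low modes after Grimme, 1 atm) above the reactant at its lowest located minimum at ωB97M-V/def2-TZVP//B3LYP-D3(BJ)/def2-SVP in the gas phase that comes to 8.5 kcal/mol. Its other standard state brings a barrier in free energy (low modes after Grimme, 1 M) above the reactant at its lowest located minimum at ωB97M-V/def2-TZVP//B3LYP-D3(BJ)/def2-SVP in the gas phase that comes to 8.5 kcal/mol.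

Where does the count begin? So far every count began at the reactant at its lowest located minimum. The minimum at the reactant end of the path is a starting point of its own, and from it we have a barrier in electronic energy above the minimum at the reactant end of the path at ωB97M-V/def2-TZVP//B3LYP-D3(BJ)/def2-SVP in the gas phase that comes to 10.7 kcal/mol.

Where does the step lead?

The step has a reaction energy in electronic energy between the minima at the two ends of the path at ωB97M-V/def2-TZVP//B3LYP-D3(BJ)/def2-SVP in the gas phase that comes to -34.7 kcal/mol. The calculation has a reaction energy in electronic energy between the minima at the two ends of the path at B3LYP-D3(BJ)/def2-SVP in the gas phase that comes to -32.8 kcal/mol. The separated molecules show a reaction energy in electronic energy between the separate, relaxed molecules of the two sides at ωB97M-V/def2-TZVP//B3LYP-D3(BJ)/def2-SVP in the gas phase that comes to -34.8 kcal/mol. The blind forecast of -48.0 kcal/mol for the reaction energy in electronic energy between the separate, relaxed molecules of the two sides at ωB97M-V/def2-TZVP//B3LYP-D3(BJ)/def2-SVP in the gas phase was 13.2 kcal/mol too low.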